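`Br[C:3]#[N+:8][O-:6].O=C(c1ccco1)[CH:4]=[CH2:1]>>O=C(c1ccco1)[C@H:4]1[O:6][N:8]=[C:3](Br)[CH2:1]1`

`[CH:3]#[N+:8][O-:6].O=C(c1ccco1)[CH:4]=[CH2:1]>>O=C(c1ccco1)[C@H:4]1[O:6][N:8]=[CH:3][CH2:1]1`

The pair shown is made of two reactions of a single class: from left to right as drawn, a 1,3-dipolar cycloaddition of a nitrile oxide to an alkene each time.

The bromo member and the hydrogen member have the same alkene on the left-hand side: a ketone with a furan ring on one side of its carbonyl group and a vinyl group on the other, where C4 is the alkene carbon on the carbonyl and C1 is the terminal methylene carbon. Beside this alkene stands a nitrile oxide, a chain of C3, N8 and O6, joined by a triple bond between C3 and N8, with a positive formal charge on N8 and a negative one on O6. The right-hand side of each member is one neutral molecule, in which C3, N8, O6, C4 and C1 make up a ring of five atoms. That ring has two bonds that the left-hand side lacks: C3-C1 and O6-C4. C1-C4 drops to a single bond, and C3-N8 drops to a double bond. The one changed group sits on C3: a bromine atom in the bromo member, a hydrogen atom in the hydrogen member. On the left-hand side it is attached to the nitrile oxide carbon, and on the right-hand side to the ring carbon bound to N8 and C1. On both sides, that places it directly on an atom whose bonds change.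

The level B3LYP-D3(BJ)/def2-SVP and the gas phase are common to the four reaction energies; which member has the lower, that is the more negative, reaction energy is said only for differences above 1.0 kcal/mol; structures are not part of the comparison: reactants and products are those of B3LYP-D3(BJ)/def2-SVP, and so are the harmonic frequencies; one definition serves both members: right-hand side less left-hand side, taken between the separate, relaxed molecules of the two sides; the conditions behind a free energy are an ideal gas at 1 atm for each molecule, and 298.15 K; a product that is one molecule has less free motion than the two reactants had, and only the free energy counts that loss of entropy. For the reaction energy in electronic energy the calculation returns -48.4 kcal/mol for the bromo member and -40.8 kcal/mol for the hydrogen member, so that the bromo member lies 7.6 kcal/mol lower. The bromo member has a reaction energy of -32.2 kcal/mol in free energy, the hydrogen member one of -24.6 kcal/mol, so that the bromo member lies 7.6 kcal/mol lower. Run the hydrogen member's reaction forwards and the bromo member's backwards, on paper: the energy of that exchange is the hydrogen member's reaction energy less the bromo member's. Between electronic energy and free energy the shifts in reaction energy are +16.2 kcal/mol for the bromo member, +16.2 kcal/mol for the hydrogen member; the difference is +7.6 kcal/mol both times: unchanged to the tenth. For this class the count runs over 865 pairs, which draw on 961 reactions: the median sizes are 17.2 kcal/mol for the shift of a reaction energy and 0.5 kcal/mol for the change of a difference; in eight pairs out of ten the change stays at 1.0 kcal/mol or less; a lower member is named in electronic energy in 624 pairs; in free energy that member stays lower in 553, gives way in none, and the call is too close in 71; this pair is part of that count. For one more pair from the class, the difference in free energy can be put equal to the one in electronic energy, a rule that is off by 1.0 kcal/mol or less eight times out of ten; the ranking is kept in 553 of 624 ranked pairs; single reaction energies are shifted at least twice as much, 17.2 kcal/mol against 0.5 kcal/mol in the median; what is measured is the change of the kind of energy, not the error of the harmonic treatment. In this pair the difference is the same to the tenth at both settings, within the rule's 1.0 kcal/mol; the bromo member stays the lower member, in electronic energy and in free energy.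

How often such an estimate holds was counted on some computed cases of the class; for further cases it may hold less often.

With the geometries unchanged, a better level, ωB97M-V/def2-TZVP, gives electronic reaction energies of -55.9 kcal/mol for the bromo member and -47.3 kcal/mol for the hydrogen member.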